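How does this chlorinated quinone take up the chlorinated nitrile oxide: at which double bond, which way round, and how high is each barrier?

Let us start with what the drawing itself tells you. The dipole is `Cl[C:6]#[N+:5][O-:3]`: chlorine sits on C6, C6 is triply bonded to N5, and N5 carries O3, so its two ends are C6 and O3. The partner is `O=C1C=CC(=O)C(Cl)=C1`, a six-membered ring with two carbonyl groups and two carbon-carbon double bonds. Labelled for its chlorine-bearing double bond it reads `O=C1C=CC(=O)[CH:9]=[C:1]1Cl`: C1 carries the chlorine, C9 carries hydrogen, and each stands next to a carbonyl group. Labelled for its other double bond it reads `O=C1C=C(Cl)C(=O)[CH:8]=[CH:7]1`: C7 and C8 both carry hydrogen, and the carbonyl group beside C8 is the one bonded to the chlorine-bearing carbon.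

That gives a fork of four paths, each forming two new bonds. On path 4, C6-C9 and O3-C1 form. On path 1, C6-C7 and O3-C8 form. On path 3, C6-C1 and O3-C9 form. On path 2, C6-C8 and O3-C7 form. In every case C6, N5, O3 and the two attacked carbons make up the ring at the transition state, the attacked carbon-carbon bond drops to a single bond, and the C6-N5 triple bond drops to a double bond.

Now take a forecaster who saw only the structures. The forecaster reasoned that the chlorine-bearing double bond would be the worse site. It reasoned that chlorine would donate a lone pair into that bond. It thought that a new bond at a carbon already carrying chlorine would build a quaternary centre. The forecaster expected that paths 1 and 2 would lie below paths 3 and 4. On the unsubstituted bond the forecaster reasoned, on mistaken grounds, that C8 would be the more electrophilic carbon. It argued that the carbonyl group next to C8 would withdraw more strongly with the chlorine on its other side, but a stronger pull from that group would in fact make the far carbon, C7, the more electrophilic one. C6 was mistakenly thought to seek the more electrophilic carbon (the nucleophilic end of a nitrile oxide is the oxygen), which on the forecaster's premises should put path 2 slightly below path 1. On the chlorinated bond the forecaster judged that path 4 would lie clearly below path 3, with C6 going to the open carbon C9 and the small O3 going to C1.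

What follows is electronic energy at ωB97M-V/def2-TZVP on geometries from B3LYP-D3(BJ)/def2-SVP in the gas phase wherever nothing else is named, with each barrier counted from the separated molecules. Turning to the four barriers: the blind forecast that the barriers would rise in the order path 2, path 1, path 4 and path 3 holds as far as the calculation tells them apart: in rising order of the barrier in electronic energy above the separated molecules at ωB97M-V/def2-TZVP//B3LYP-D3(BJ)/def2-SVP in the gas phase: path 1, 6.0 kcal/mol, and path 2, 6.0 kcal/mol, and path 4, 6.8 kcal/mol, about the same; path 3, 8.9 kcal/mol.

Look at the pairs one at a time. On the C7-C8 bond, the barrier in electronic energy above the separated molecules at ωB97M-V/def2-TZVP//B3LYP-D3(BJ)/def2-SVP in the gas phase of path 2 and that of path 1 lie 0.0 kcal/mol apart, which counts as about the same. Path 1 and path 2 lie too close to name a winner. Across the two double bonds of the ring, the barrier in electronic energy above the separated molecules at ωB97M-V/def2-TZVP//B3LYP-D3(BJ)/def2-SVP in the gas phase of path 4 and that of path 1 lie 0.8 kcal/mol apart, which counts as about the same. For the remaining orientation on the chlorinated bond, the barrier in electronic energy above the separated molecules at ωB97M-V/def2-TZVP//B3LYP-D3(BJ)/def2-SVP in the gas phase of path 1 lies 2.9 kcal/mol below that of path 3. The four paths show a range of 2.9 kcal/mol between the lowest and the highest value of the barrier in electronic energy above the separated molecules at ωB97M-V/def2-TZVP//B3LYP-D3(BJ)/def2-SVP in the gas phase in the series.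

How far have the new bonds come at each transition state? The bond orders are of Wiberg's kind, in the IAO basis, at B3LYP-D3(BJ)/def2-SVP. The transition state is early in all four paths. With O3 bound for the chlorine-bearing C1, C6-C9 has made 29% of its change in bond order at the transition state of path 4, and O3-C1 has made 17% of its change in bond order. With O3 bound for C8, C6-C7 has made 27% of its change in bond order at the transition state of path 1, and O3-C8 has made 21% of its change in bond order. With C6 bound for the chlorine-bearing C1, C6-C1 has made 29% of its change in bond order at the transition state of path 3, and O3-C9 has made 25% of its change in bond order. With C6 bound for C8, C6-C8 has made 27% of its change in bond order at the transition state of path 2, and O3-C7 has made 23% of its change in bond order. Setting each pair of forming bonds side by side, in rising order of the synchronicity at the transition state: path 4, 0.73; path 1, 0.88, and path 2, 0.91, and path 3, 0.93, about the same.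

As for the products, in rising order of the reaction energy in electronic energy between the separate, relaxed molecules of the two sides at ωB97M-V/def2-TZVP//B3LYP-D3(BJ)/def2-SVP in the gas phase: path 4, -51.6 kcal/mol; path 1, -50.3 kcal/mol, and path 2, -50.0 kcal/mol, about the same; path 3, -46.3 kcal/mol.

The same four transition states also come with a 1.6 kcal/mol barrier in electronic energy above the separated molecules at B3LYP-D3(BJ)/def2-SVP in the gas phase on path 4, alongside a 1.0 kcal/mol barrier in electronic energy above the separated molecules at B3LYP-D3(BJ)/def2-SVP in the gas phase on path 1. Beside these stand a 4.1 kcal/mol barrier in electronic energy above the separated molecules at B3LYP-D3(BJ)/def2-SVP in the gas phase on path 3 and a 1.1 kcal/mol barrier in electronic energy above the separated molecules at B3LYP-D3(BJ)/def2-SVP in the gas phase on path 2.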